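Question: for the step `C[C:5](=O)[O:1][C:9](=O)[O:4]O>>C[C:5](=O)[O:4]O.O=[C:9]=[O:1]`, how high is the climb, how long are the breaking bonds at the saddle point, and where along the path does that saddle point lie?

The forecaster thought at once of an acyl transfer within one molecule, with carbon dioxide set free. The drawn structures show what has to happen. In `C[C:5](=O)[O:1][C:9](=O)[O:4]O` the acetyl carbon C5 is joined through the bridging oxygen O1 to the carbonate carbon C9, and C9 carries the peroxide oxygen O4. C5-O4 forms. C5-O1 breaks. C9-O4 breaks. What remains is `C[C:5](=O)[O:4]O` beside `O=[C:9]=[O:1]`, the latter built from C9, O1 and the carbonyl oxygen that C9 already had. The four reacting atoms C5, O1, C9 and O4 close a ring of four atoms at the transition state.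

The forecaster reasoned that so small a ring would align the orbitals poorly and should make the climb costly. It reasoned further that carbon dioxide should be a very willing leaving fragment. The peroxide oxygen was thought to be a readier nucleophile than an ordinary alkoxide oxygen, since the forecaster thought that the neighbouring oxygen with its lone pairs would help it. The acetyl carbon was expected to be reasonably electrophilic, and the methyl group was expected to look on. The forecaster judged that the barrier should come from weighing the cost of the ring against these two helps. No proton transfer would assist, the forecaster thought.

For the geometry, both breaking bonds were expected to be stretched yet still present at the saddle point. The forecaster pictured the bond from the acetyl carbon to the bridging oxygen as the longer of the two. The bond from the carbonate carbon to the peroxide oxygen should be somewhat shorter, the forecaster thought, with the carbonate carbon expected to begin straightening toward the linear product. With one bond partly made and two partly undone, the forecaster concluded that the saddle point should lie about midway, and it reasoned that the energy released with carbon dioxide would keep it from lying later.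

Now the calculation, geometry to begin with. The bridging bond starts from a C5-O1 distance of 1.41 Å at the reactant end of the path, and the optimised saddle point has a C5-O1 distance of 1.85 Å at the transition state. On this bond, the forecast of 1.90 Å for C5-O1 came out 0.05 Å too long, which counts as a hit. The peroxide-side bond of the carbonate starts from a C9-O4 distance of 1.34 Å at the reactant end of the path and stands at a C9-O4 distance of 1.63 Å at the transition state. The forecast of 1.80 Å for C9-O4 came out 0.17 Å too long. The new bond shows a C5-O4 distance of 1.78 Å, on its way to a C5-O4 distance of 1.35 Å at the product end of the path. The structure is a true saddle point with a single imaginary frequency of 440i cm-1.

How far have the bonds come? A convention is needed here: by bond order is meant the Wiberg bond order in the IAO basis, by charge the IAO charge, at B3LYP-D3(BJ)/def2-SVP. In the computed bond orders, C5-O1 has made 60% of its change in bond order at the transition state, C9-O4 has made 48% of its change in bond order, and C5-O4 has made 40% of its change in bond order. Over the set, on average the three forming and breaking bonds stand at 49% of their change in bond order. As to where the saddle point lies, the blind forecast that the transition state would be central holds: the transition state is central.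

The energies remain, and their convention comes with them: unless something else is named, an energy here is an electronic energy at ωB97M-V/def2-TZVP on geometries from B3LYP-D3(BJ)/def2-SVP in the gas phase, and a barrier is counted from the minimum at the reactant end of the path. Between the two ends the calculation finds a reaction energy of -19.0 kcal/mol in electronic energy between the minima at the two ends of the path at ωB97M-V/def2-TZVP//B3LYP-D3(BJ)/def2-SVP in the gas phase. The climb to the four-atom ring comes out as a 34.6 kcal/mol barrier in electronic energy above the minimum at the reactant end of the path at ωB97M-V/def2-TZVP//B3LYP-D3(BJ)/def2-SVP in the gas phase. For the height, the blind forecast of 34.0 kcal/mol for the barrier in electronic energy above the minimum at the reactant end of the path at ωB97M-V/def2-TZVP//B3LYP-D3(BJ)/def2-SVP in the gas phase came out 0.6 kcal/mol too low, which counts as a hit.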